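Notes for later. Reactant end of the path: the molecule is `C1CC([C@H:4]2[CH:5]=[N:3][CH2:9]2)C1`, every bond still as drawn. Read the ring off the labels. It has four atoms, C4, C5, N3 and C9. C5 and N3 share the double bond, N3 is joined to C9 by a single bond, C9 is a methylene carbon, and C9 is bonded to C4, which closes the ring. C4 carries one hydrogen and the cyclobutyl group, a second four-membered ring, all carbon, with no labels on it. C5 carries one hydrogen.

The whole step as drawn is `C1CC([C@H:4]2[CH:5]=[N:3][CH2:9]2)C1>>C1CC(/[CH:4]=[CH:5]\[N:3]=[CH2:9])C1`. The step drawn here, read from left to right, is a four-electron ring opening of a 1-azetine.

Now compare the two sides, bond by bond. C4-C9 breaks. It is the one bond on the list that is lost, and no bond forms between atoms that were apart. C4-C5 rises to a double bond. N3-C9 rises to a double bond. C5-N3 drops to a single bond. So all four bonds of the labelled ring are in play, and the cyclobutyl ring stands unchanged on both sides. The right-hand side is a chain with C4, C5, N3 and C9 in a row, C9 now a methylene end, and the cyclobutyl group on C4. The drawn C4-C5 double bond is cis: the cyclobutyl group and N3 stand on one side of it.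

What is open now is the path itself. Conventions ahead of the numbers: the level is B3LYP-D3(BJ)/def2-SVP in the gas phase and the energies are given in electronic energy, unless something else is named; a barrier is counted from the minimum at the reactant end of the path. The bond orders are of Wiberg's kind, in the IAO basis and the charges are IAO charges.

Does the path have a stop between its two ends? The path runs in one stage.

The bond to watch is C4-C9, the one that breaks. At 22% of the stretch of the path in which the bonds change the electronic energy at B3LYP-D3(BJ)/def2-SVP in the gas phase is 27.9 kcal/mol above the minimum at the reactant end of the path, with C4-C9 at 1.95 Å (bond order 0.83).

Where does the transition state lie? The transition state comes at 45% of the stretch of the path in which the bonds change, and judged by how far the bond changes have come, the transition state is central.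

How high is the transition state? The calculation has a 36.3 kcal/mol barrier in electronic energy above the minimum at the reactant end of the path at B3LYP-D3(BJ)/def2-SVP in the gas phase. Beside it stands a 39.6 kcal/mol barrier in electronic energy above the minimum at the reactant end of the path at ωB97M-V/def2-TZVP//B3LYP-D3(BJ)/def2-SVP in the gas phase.

Then back to C4-C9, still the bond to look at. At 77% of the stretch of the path in which the bonds change the electronic energy at B3LYP-D3(BJ)/def2-SVP in the gas phase is 22.7 kcal/mol above the minimum at the reactant end of the path, with C4-C9 at 2.40 Å (bond order 0.21). The point at 77% of that stretch is not the path's end: its energy stands 29.7 kcal/mol above the minimum at the product end of the path. For the step, the calculation has a reaction energy in electronic energy between the minima at the two ends of the path at B3LYP-D3(BJ)/def2-SVP in the gas phase that comes to -7.0 kcal/mol.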